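Take the drawing first: `[Rh+2:7]<-1<-2<-3<-4([O:1]C(C(C)(C)C)=[O:3])(<-[c]5(C)[c]4([c]3(C)[c]1(C)[c-]25C)C)<-[n:8]1c(-c2[cH:4]c3c(cc2)[nH]c(=O)[nH:2]3)cncc1[NH:6][C@H](c1ccccc1)CO>>[Rh+2:7]1<-2<-3<-4<-5(<-[c-]6([c]2([c]5([c]3([c]64C)C)C)C)C)(<-[n:8]2c([NH:6][C@@H](CO)c3ccccc3)cncc2-c2[c:4]1c1c(cc2)[nH]c([nH:2]1)=O)<-[O:1]=C(C(C)(C)C)[OH:3]` A neural network potential named OrbMol v2 provided both geometries and energies. You asked what becomes of C4, and the walk to the metal begins at the hydroxymethyl group of the side chain. It shares a carbon with a phenyl ring, and that carbon carries the nitrogen bearing H6. That nitrogen sits on a six-membered ring holding two ring nitrogens, and N8 of this ring lends electrons to Rh7. The ring carbon beside N8 bears a benzene ring fused to a five-membered ring, which has a carbonyl between two nitrogens, one of them bearing H2. On the benzene ring stands C4 with its H4, between the carbon joined to the ring of N8 and a fusion carbon. Now the metal. In the starting complex Rh7 holds pentamethylcyclopentadienyl and pivalate. The pivalate holds Rh7 through O1, with O3 as its carbonyl oxygen. The change drawn is a metalation of an aromatic carbon by rhodium, with the proton passed to a bound carboxylate. By the drawing, Rh7-C4 and H4-O3 form, and C4-H4 breaks.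

What does the drawing leave open? Does C4 already sit by the metal? At the start C4 touches Rh7, though no bond is drawn. What charge does the complex carry? The whole is a singly charged cation, computed without a counterion. Where does the count begin? Opening the carboxylate chelate comes before this step and is not in the barrier. Which contacts reach the pivalate oxygens? Before the step the distance H6···O1 is 2.0 Å, at the saddle point 2.1 Å, after the step 2.5 Å. Before the step the distance H2···O3 is 2.0 Å, at the transition state 3.1 Å, after the step 3.9 Å.

How does the shape run across the step? Rh7-C4 comes to 2.20 Å at the saddle point, against 2.51 Å before the step and 2.03 Å after the step. Before the step C4-H4 is 1.08 Å, at the transition state 1.32 Å. H4-O3 passes from 1.31 Å at the saddle point to 0.99 Å after the step. At the saddle point the angle C4-H4-O3 comes to 168°. At the saddle point the angle N8-Rh7-C4 is 76°, after the step 78°. The angle O1-Rh7-C4 is 100° at the transition state. Does O1 stay on the metal? Rh7-O1 is 2.08 Å before the step, 2.12 Å in the transition structure and 2.17 Å after the step.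

Which energies go with these shapes? OrbMol v2 approximates ωB97M-V/def2-TZVPD; a small network trained at that level on similar steps corrected the electronic energies. Electronic energies hold no zero-point energy, and a hydrogen moves in this step. Numbers mean gas-phase electronic energy, measured from the starting form. The step costs a barrier that comes to 14.6 kcal/mol. A single initial conformer lies behind the barrier. The end form faces a barrier of 11.9 kcal/mol for the way back. The second minimum sits 2.7 kcal/mol above the first.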